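`CC[C:4]#[N+:7][N-:5]C.CC[C:6](C)=[CH2:8]>>CC[C:4]1=[N:7][N:5](C)[CH2:8][C@:6]1(C)CC`

`CC[C:4]#[N+:7][N-:5]C.CC(=O)[C:6](C)=[CH2:8]>>CC[C:4]1=[N:7][N:5](C)[CH2:8][C@@:6]1(C)C(C)=O`

Taken from left to right as drawn, the one reaction is a 1,3-dipolar cycloaddition of a nitrile imine to an alkene and so is the other.

One group is swapped between the two drawings: C6 bears ethyl in the ethyl member and acetyl in the acetyl member, and every other atom is drawn the same. Left-hand side, in each member: two separate molecules. One is the nitrile imine, a chain of C4, N7 and N5 with a triple bond C4-N7, a formal plus charge on N7 and a formal minus charge on N5; C4 carries an ethyl group and N5 a methyl group. Careful: that ethyl on C4 stands in both members and is not the swapped group. The other molecule is the alkene, with the double bond C6-C8, where C8 is a methylene end and C6 also bears a methyl group. Right-hand side: one molecule, a five-membered ring of C4, N7, N5, C8 and C6, with no formal charges. New bonds: C4-C6 and N5-C8. C4-N7 drops to a double bond, and C6-C8 drops to a single bond. On the left the swapped group sits directly on C6, an alkene carbon whose bonds change. On the right it sits on that same atom, now a ring carbon joined to C4 and C8.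

A reaction energy is, for both members, the difference between the separate, relaxed molecules of the two sides, left-hand side subtracted from right-hand side; the four reaction energies are electronic energies, computed at B3LYP-D3(BJ)/def2-SVP; reaction energies are ranked with their signs, the more negative being the lower, and not ranked at 1.0 kcal/mol or less apart; the same structures, those optimised in the gas phase, are used in both media.

Taken in the gas phase, the reaction energy is -64.2 kcal/mol in the ethyl member's case and -63.2 kcal/mol in the acetyl member's: a difference of 1.0 kcal/mol, too close to call.

For the reaction energy in a conductor-like polarizable continuum model of acetonitrile the calculation returns -62.7 kcal/mol for the ethyl member and -61.1 kcal/mol for the acetyl member: the ethyl member is lower in reaction energy by 1.6 kcal/mol.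

The acetyl member's reaction energy less the ethyl member's equals the energy of an exchange on paper, in which the acetyl member's reaction runs forwards and the ethyl member's backwards.

On going from the gas phase to the conductor-like model of acetonitrile the reaction energy of the ethyl member shifts by +1.5 kcal/mol, the one of the acetyl member by +2.1 kcal/mol; the difference was +1.0 kcal/mol and becomes +1.6 kcal/mol: a change of 0.6 kcal/mol.

In this class, where 149 pairs of 178 reactions are counted, one reaction energy shifts by 1.1 kcal/mol and a pair's difference by 0.8 kcal/mol (median sizes); in eight pairs out of ten the difference changes by 1.2 kcal/mol at most; a lower member is named in the gas phase in 101 pairs; in the conductor-like model of acetonitrile that member stays lower in 87, gives way in none, and the call is too close in 14; this pair was itself counted.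

Looking ahead to the next pair of this class, carry the difference in the gas phase over unchanged; eight times out of ten the difference in the conductor-like model of acetonitrile lies within 1.2 kcal/mol of that; the ranking is kept in 87 of 101 ranked pairs; the 0.8 kcal/mol of a difference compares with 1.1 kcal/mol for a reaction energy on its own: larger, though not double; what is measured is the change of medium, not the error of the continuum model.

Carried over unchanged, this pair's difference would be off by 0.6 kcal/mol, within the 1.2 kcal/mol allowed; no ranking can be given in the gas phase; in the conductor-like model of acetonitrile the ethyl member is the lower.

How often such an estimate holds was counted on some computed cases of the class; for further cases it may hold less often.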